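I start at the reactant end, with every bond as drawn. The step is `CC[B:4](CC)[C@@H:8]1[CH:3]=[CH:7][C:5](Br)=[CH:6]1>>CC[B:4](CC)[C@H:3]1[CH:8]=[CH:6][C:5](Br)=[CH:7]1`. The step drawn here, read from left to right, is a [1,5]-sigmatropic shift of a boryl group around a cyclopentadiene ring. The two sides of this step are mirror images of one molecule, which a drawing without stereo marks does not show: the step is degenerate.

Now I read the left side atom by atom. The ring has five carbons: C8, C3, C7, C5 and C6. C8 is the ring carbon that holds boron. It carries B4 and one hydrogen. B4 carries two ethyl groups. C3 and C7 are joined by a double bond. C5 and C6 are joined by a double bond as well. C5 carries the bromine. C8 stands between the two double bonds: it is bonded to C3 on one side and to C6 on the other.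

Then I read the right side. B4 now stands on C3. C3 carries one hydrogen and the boron. C8 and C6 share a double bond. C5 and C7 share the other one. The bromine stays on C5. The ethyl groups stay on B4. Counting the ring on this side gives the same five carbons.

I can list the changes now. The ring neighbours C8 and C3 trade the boron. B4-C3 forms. B4-C8 breaks. The ring bonds change as well. C3-C7 drops to a single bond. C5-C6 drops to a single bond. C8-C6 rises to a double bond. C7-C5 rises to a double bond. I commit to this list before touching any number.

The drawing gives me the bonds. It gives me no energies. I need the height of the path and the place of its saddle point.

I fix the terms: unless something else is named, an energy here is an electronic energy at B3LYP-D3(BJ)/def2-SVP in the gas phase and a barrier is counted from the minimum at the reactant end of the path. I fix a second term: the bond orders are of Wiberg's kind, in the IAO basis.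

I go to B4-C3 and B4-C8 on the climb. 24% into the stretch of the path in which the bonds change, the electronic energy at B3LYP-D3(BJ)/def2-SVP in the gas phase stands at 3.1 kcal/mol above the minimum at the reactant end of the path; B4-C3 is 2.01 Å long (bond order 0.28), B4-C8 is 1.66 Å long (0.75).

Along the path the bonds change in one stage. Where does the transition state lie? The transition state comes at 43% of the stretch of the path in which the bonds change. How high is that saddle point? The climb comes out as a barrier of 4.9 kcal/mol at B3LYP-D3(BJ)/def2-SVP in the gas phase, in electronic energy, above the minimum at the reactant end of the path. Beside it stands a barrier of 4.3 kcal/mol at ωB97M-V/def2-TZVP//B3LYP-D3(BJ)/def2-SVP in the gas phase, in electronic energy, above the minimum at the reactant end of the path. How far have the bond changes come there? Judged by how far the bond changes have come at the transition state, 48% on average (under 40% early, over 60% late), the transition state is central; the per cent of the stretch says where it lies on the way, which is another measure.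

Now I look at B4-C3 and B4-C8 again, past the saddle point. 74% into the stretch of the path in which the bonds change, the electronic energy at B3LYP-D3(BJ)/def2-SVP in the gas phase stands at 1.6 kcal/mol above the minimum at the reactant end of the path; B4-C3 is 1.64 Å long (bond order 0.81), B4-C8 is 2.11 Å long (0.21). The path goes on beyond the point at 74% of that stretch: the energy there is still 2.0 kcal/mol above the minimum at the product end of the path. The calculation gives a -0.4 kcal/mol reaction energy at B3LYP-D3(BJ)/def2-SVP in the gas phase, in electronic energy, between the minima at the two ends of the path.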